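Notes to self on `CC[C:5](C(=O)OC)=[N+:8]=[N-:9].N#C[C:6](C#N)=[CH2:3]>>CC[C@:5]1(C(=O)OC)[N:8]=[N:9][CH2:3][C:6]1(C#N)C#N`. Reading the drawing: C5 of `CC[C:5](=[N+:8]=[N-:9])C(=O)OC` carries an ethyl group, a methyl ester group and the diazo nitrogens N8 and N9. In `[CH2:3]=[C:6](C#N)C#N`, C6 carries two cyano groups and C3 is a bare methylene end. C5-C6 forms and N9-C3 forms, so a five-membered ring closes, with both substituted carbons as neighbours. The reacting atoms make a ring of five atoms at the saddle point, with the ester carbonyl group s-trans to the reacting C5-N8 double bond.

What would one estimate with no computer? The forecaster reasoned that the two cyano groups on the alkene should keep the climb small. It thought that the s-trans arrangement would add something to the climb. The forecaster also argued that the groups packed around C5 and C6 would add somewhat to it. For the reaction energy, the forecaster expected a strong release, reasoning that two pi bonds would be traded for two sigma bonds. It thought the new ring would cost next to nothing.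

Convention for everything below: energies are given in electronic energy at ωB97M-V/def2-TZVP//B3LYP-D3(BJ)/def2-SVP in the gas phase, unless something else is named, and a barrier is counted from the separated molecules. The starting figure for this saddle point is a barrier in electronic energy above the separated molecules at ωB97M-V/def2-TZVP//B3LYP-D3(BJ)/def2-SVP in the gas phase that comes to 9.8 kcal/mol. The blind forecast of 12.0 kcal/mol for the barrier in electronic energy above the separated molecules at ωB97M-V/def2-TZVP//B3LYP-D3(BJ)/def2-SVP in the gas phase came out 2.2 kcal/mol too high. As for the product side, the blind forecast of -38.0 kcal/mol for the reaction energy in electronic energy between the separate, relaxed molecules of the two sides at ωB97M-V/def2-TZVP//B3LYP-D3(BJ)/def2-SVP in the gas phase came out 10.9 kcal/mol too low.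

Now the kind of energy, step by step. With vibrations at zero temperature included, going from electronic energy to electronic energy with zero-point energy at B3LYP-D3(BJ)/def2-SVP in the gas phase raises the barrier, counted from the separated molecules, by 1.3 kcal/mol. Next, going from electronic energy to enthalpy at B3LYP-D3(BJ)/def2-SVP in the gas phase moves the barrier, counted from the separated molecules, by 0.7 kcal/mol, which counts as about the same. The free-energy step is where the quoted number changes character: the calculation arrives at a barrier in free energy (low modes after Grimme, 1 atm) above the separated molecules at ωB97M-V/def2-TZVP//B3LYP-D3(BJ)/def2-SVP in the gas phase that comes to 25.1 kcal/mol. The standard state of a free energy says at which fixed concentration or pressure each species is taken, and for dissolved species the convention is one mole per litre. Switching to that convention leaves a barrier in free energy (low modes after Grimme, 1 M) above the separated molecules at ωB97M-V/def2-TZVP//B3LYP-D3(BJ)/def2-SVP in the gas phase that comes to 23.2 kcal/mol.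

Last, the starting point of the count. The two partners can form a complex, and from that zero the same saddle point shows a barrier in electronic energy above the complex of the two partners at ωB97M-V/def2-TZVP//B3LYP-D3(BJ)/def2-SVP in the gas phase that comes to 16.3 kcal/mol.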